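Which bonds change in `CC(C)O[C:7]([CH-:6][N+:3]#[C:1]C)=[C:5](C)[CH3:9]>>CC(C)O/[C:7](=[CH:6]/[N:3]=[CH:1]/C)[C:5](C)=[CH2:9]`, and what barrier does the step have?

H9-C1 has to form and H9-C9 has to break, and H9 is the one atom that changes its partner.

As drawn, from left to right, this step is a [1,6] shift of hydrogen from a methyl group, cis to the dipole on the far carbon of the vinyl group, to the nitrile carbon of a C-vinyl nitrile ylide, giving a 2-azatriene.

Take the reactant along its chain. C1 carries a methyl group and a triple bond to N3, and N3 bears the formal positive charge. N3 is joined to C6, a carbon with one hydrogen and the formal negative charge. C6 is joined to C7, which carries the isopropoxy oxygen and a double bond to C5. C5 bears two methyl groups, and C9 is the carbon of one of them, with H9 among its three hydrogens.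

The product is neutral. In it, C9-C5 rises to a double bond, which makes C9 a terminal methylene carbon. C7-C6 rises to a double bond, and C5-C7 drops to a single bond. C1 now bears the former H9 beside its methyl group, with a double bond to N3.

Measured from the reactant at its lowest located minimum, the two barriers share one level, B3LYP-D3(BJ)/def2-SVP in the gas phase, which also gave geometries and harmonic frequencies; in this class one molecule passes through the saddle point.

To the electronic barrier is added the change in zero-point energy, the energy that a molecule's vibrations keep even at absolute zero.

With zero-point energy the barrier of this step reads 11.3 kcal/mol, in electronic energy 13.6 kcal/mol: they differ by the correction, -2.3 kcal/mol.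

166 of this class's steps give a median correction of -2.2 kcal/mol; their middle four fifths span -2.5 kcal/mol to -2.0 kcal/mol; the step told here lies inside that range.

An estimate for a further step of the class: its electronic barrier with 2.2 kcal/mol taken off, give or take 0.3 kcal/mol; at least four counted steps in five bear that out.

Tried on this step: 13.6 kcal/mol with 2.2 kcal/mol taken off comes to 11.4 kcal/mol; the calculation gives 11.3 kcal/mol: 0.1 kcal/mol off, inside the margin.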